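The ring of `CC(=O)O[C:8]1=[C:4](C)[O:1][C:2](=[O:5])[C:9]1=[O:10]` has five members. C2 carries the carbonyl oxygen O5 and is bonded to the ring oxygen O1 and to C9, which bears the second carbonyl oxygen O10. C8 bears the acetoxy group, C4 bears the methyl group, and a double bond joins C8 and C4. In this step O1-C2 and C2-C9 break, and C2 leaves with O5 as carbon monoxide. C8-C4 drops to a single bond, while O1-C4 and C9-C8 each rise to a double bond and C2-O5 rises to a triple bond. What remains is `CC(=O)O[C:8](=[C:9]=[O:10])[C:4](C)=[O:1]`, a ketene with C9 and O10 at its end and with the acetoxy group on C8.

From the structures one would expect C2 to be the weak point of the ring. The forecaster reasoned that both bonds to a carbonyl carbon flanked by an oxygen and a second carbonyl would be weak and polarized. It reasoned that carbon monoxide would leave as a very stable closed-shell molecule. The forecaster argued that two bonds breaking in one transition state would work against these advantages. On the energy balance, the forecaster reasoned that the strong triple bond of carbon monoxide and the new ketene would make up for the lost carbon-carbon and carbon-oxygen single bonds. It thought that the loss of the extended conjugation of the dione ring would count against the products. The forecaster concluded that the products should lie slightly above the reactant in electronic energy.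

For the numbers that follow, the level is ωB97M-V/def2-TZVP//B3LYP-D3(BJ)/def2-SVP in the gas phase and the energies are given in electronic energy, unless something else is named; a barrier is counted from the reactant at its lowest located minimum. The calculation arrives at a 30.4 kcal/mol barrier in electronic energy above the reactant at its lowest located minimum at ωB97M-V/def2-TZVP//B3LYP-D3(BJ)/def2-SVP in the gas phase. On that height, the blind forecast of 34.0 kcal/mol for the barrier in electronic energy above the reactant at its lowest located minimum at ωB97M-V/def2-TZVP//B3LYP-D3(BJ)/def2-SVP in the gas phase lies 3.6 kcal/mol over the calculated value. For the balance between the two sides of the step, the computed result is a reaction energy in electronic energy between the separate, relaxed molecules of the two sides at ωB97M-V/def2-TZVP//B3LYP-D3(BJ)/def2-SVP in the gas phase that comes to 20.5 kcal/mol. The blind forecast of 7.0 kcal/mol for the reaction energy in electronic energy between the separate, relaxed molecules of the two sides at ωB97M-V/def2-TZVP//B3LYP-D3(BJ)/def2-SVP in the gas phase lies 13.5 kcal/mol under the calculated value.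

The count of the climb also depends on where it starts. The path of the step begins at a minimum of its own, and from that starting point the calculation has a 30.2 kcal/mol barrier in electronic energy above the minimum at the reactant end of the path at ωB97M-V/def2-TZVP//B3LYP-D3(BJ)/def2-SVP in the gas phase.

The choice of functional and basis set is the next thing to vary on the same structures: with the saddle point and the minima on both sides kept as optimised at B3LYP-D3(BJ)/def2-SVP, the barrier in electronic energy above the reactant at its lowest located minimum in the gas phase comes to 31.1 kcal/mol at B3LYP-D3(BJ)/def2-SVP, 29.4 kcal/mol at B3LYP-D3(BJ)/6-31G(d), 38.8 kcal/mol at PBE0-D3(BJ)/def2-SVP, 32.7 kcal/mol at ωB97X-D/def2-TZVP and 30.4 kcal/mol at ωB97M-V/def2-TZVP. Set against the level of the geometries themselves, going from B3LYP-D3(BJ)/def2-SVP to PBE0-D3(BJ)/def2-SVP//B3LYP-D3(BJ)/def2-SVP, in electronic energy in the gas phase, raises the barrier, counted from the reactant at its lowest located minimum, by 7.7 kcal/mol. In the same comparison, going from B3LYP-D3(BJ)/def2-SVP to ωB97X-D/def2-TZVP//B3LYP-D3(BJ)/def2-SVP, in electronic energy in the gas phase, raises the barrier, counted from the reactant at its lowest located minimum, by 1.6 kcal/mol, and going from B3LYP-D3(BJ)/def2-SVP to B3LYP-D3(BJ)/6-31G(d)//B3LYP-D3(BJ)/def2-SVP, in electronic energy in the gas phase, lowers the barrier, counted from the reactant at its lowest located minimum, by 1.7 kcal/mol.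

The medium is the last thing varied. For the first of two solvents, going from the gas phase to a conductor-like polarizable continuum model of acetonitrile at B3LYP-D3(BJ)/def2-SVP, in electronic energy, raises the barrier, counted from the reactant at its lowest located minimum, by 3.5 kcal/mol, and going from the gas phase to the SMD (solvation model based on density) continuum model of acetonitrile at B3LYP-D3(BJ)/def2-SVP, in electronic energy, raises the barrier, counted from the reactant at its lowest located minimum, by 5.0 kcal/mol. For the second, going from the gas phase to a conductor-like polarizable continuum model of toluene at B3LYP-D3(BJ)/def2-SVP, in electronic energy, raises the barrier, counted from the reactant at its lowest located minimum, by 1.9 kcal/mol, and going from the gas phase to the SMD (solvation model based on density) continuum model of toluene at B3LYP-D3(BJ)/def2-SVP, in electronic energy, raises the barrier, counted from the reactant at its lowest located minimum, by 3.1 kcal/mol.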